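The step is drawn as `C#[C:9][CH2:7][C:8](O)=[O:2]>>C#[C:9][O:2][C:8](O)=[CH2:7]`. The reactant is a carboxylic acid with a terminal triple bond in its carbon chain: the methylene carbon C7 stands between the carboxyl carbon C8 and the inner alkyne carbon C9. The class of this step gathers steps that start from one molecule, drawn from two public data sets and recomputed at one level, in each of which, as here, a carbon-oxygen bond forms, a carbon-carbon bond breaks, a carbon-carbon single bond becomes a double bond and a carbon-oxygen double bond becomes a single bond. In the steps of one class the same bonds change and the same ones share an atom; the members have at most 10 non-hydrogen atoms.

Each reacting atom can be read off the drawing. C7 carries two hydrogens. C8 carries a hydroxyl group besides O2, and of the two oxygens on C8, O2 is the doubly bonded one and the one that reacts; the hydroxyl oxygen bears no label. C9 has, beyond its bond to C7, a triple bond to the terminal carbon, which bears one hydrogen. The ethynyl group changes its point of attachment from carbon to oxygen in this one step. C7-C9 breaks and O2-C9 forms, while C8-C7 rises to a double bond and C8-O2 drops to a single bond. At the saddle point the reacting atoms C7, C8, O2 and C9 form a ring of four atoms. What is new in the product `C#[C:9][O:2][C:8](=[CH2:7])O` is an oxygen bridge between C8 and the ethynyl group, and a methylene end on C8, which now bears two oxygens, each by a single bond. Reactant and product are isomers.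

Measured from the minimum at the reactant end of the path, the two barriers share one level, B3LYP-D3(BJ)/def2-SVP, which also gave geometries and harmonic frequencies; the gas counts as ideal, 1 atm, 298.15 K; in this class one molecule passes through the saddle point. To the electronic barrier are added the changes in zero-point energy and thermal enthalpy and the entropy term, which is minus the temperature times the change in entropy. -1.2 kcal/mol: that is the correction of this step, whose barrier is 96.0 kcal/mol in electronic energy and 94.8 kcal/mol in free energy. Among 244 steps of this class the correction runs from -3.2 kcal/mol to -0.4 kcal/mol in four cases of five, with -1.8 kcal/mol as its median; the step told here lies inside that range. A margin of 1.4 kcal/mol around the electronic barrier less 1.8 kcal/mol took in at least four in five of these steps: keep it for a further step. The rule's answer for this step is 94.2 kcal/mol, the calculated barrier 94.8 kcal/mol; they part by 0.6 kcal/mol: inside the margin.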